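One bond has to be made and one broken in `C[C:7](=[CH2:4])[CH2:9][S@@:8](C)=[O:1]>>C[C:7]([CH2:4][O:1][S:8]C)=[CH2:9]`: C4-O1 forms and C9-S8 breaks. As drawn, from left to right, this step is a [2,3]-sigmatropic rearrangement of an allylic sulfoxide or selenoxide (the Mislow-Evans type). The reactant is an allylic sulfoxide in which S8 carries a methyl group, O1 and the methylene carbon C9, and is drawn with a defined configuration. C9 is joined to C7, which bears a methyl group and a double bond to the terminal methylene carbon C4. The product is an allylic sulfenate ester: O1 links S8 to C4, and S8 is bonded to its methyl group and O1 alone. S8-O1 drops to a single bond. C4-C7 drops to a single bond, and C7-C9 rises to a double bond, which leaves C9 as the terminal methylene carbon. In the product no configuration is drawn at S8. At the saddle point the reacting atoms form a ring of five atoms. A solvent model enters by single points alone, on the geometries optimised in the gas phase; each barrier stands above the reactant at its lowest located minimum; all barriers rest on electronic energies from B3LYP-D3(BJ)/def2-SVP. For this step the calculation gives a barrier of 15.2 kcal/mol in the gas phase and of 18.2 kcal/mol in a conductor-like polarizable continuum model of acetonitrile, a shift of +3.0 kcal/mol with the change of medium. Taking the 157 counted steps of the class together, the barrier shifts by a median of +2.8 kcal/mol, in eight of ten steps by +1.9 kcal/mol to +3.4 kcal/mol; this step is one of the counted; it lies within that span. Should a further step of the class come up, its barrier in the gas phase plus 2.8 kcal/mol stands for the one in the conductor-like model of acetonitrile; the margin that goes with the estimate is 0.9 kcal/mol, the farthest that the span runs from its median; the margin is as wide as the shift scatters in the class and says nothing of a model's accuracy. Carried out on this step, the rule gives 15.2 kcal/mol plus 2.8 kcal/mol, that is 18.0 kcal/mol, while the conductor-like model of acetonitrile gives 18.2 kcal/mol, a distance of 0.2 kcal/mol, inside the margin; with nothing added the gap would be 3.0 kcal/mol. This step's gas-phase barrier is better taken from ωB97M-V/def2-TZVP, which on the same geometries gives 28.7 kcal/mol.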